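Bonds to make and break in `C/[C:7]([N:4]=[CH2:6])=[CH:3]\N>>C[C:7]1=[N:4][CH2:6][CH:3]1N`: all of them lie among C7, C3, C6 and N4. The steps classed with this one are steps that start from one molecule, taken from a public data set and computed anew; they share one pattern of bonds with it: a carbon-carbon bond forms, a carbon-nitrogen single bond becomes a double bond, a carbon-carbon double bond becomes a single bond and a carbon-nitrogen double bond becomes a single bond. In the steps of one class the same bonds change and the same ones share an atom; the members have at most 10 non-hydrogen atoms. The reactant is an open chain with two double bonds, one on each side of N4. C6 is a terminal methylene carbon, bearing two hydrogens and double-bonded to N4, and N4 carries no hydrogen. N4 is singly bonded to C7. C7 carries a methyl group and is double-bonded to C3. C3, the other end of the chain, bears one hydrogen and an amino group. Across the C7-C3 double bond, the amino group stands on the same side as the methyl group, trans to N4. The two chain ends, C6 and C3, are the carbons that have to meet. C3-C6 forms, and it is the one new bond here. Nothing is cut outright: C7-C3 drops to a single bond, C6-N4 drops to a single bond, and C7-N4 rises to a double bond. At the saddle point the reacting atoms form a ring of four atoms. The product is a ring of four atoms, closed by the new bond between C3 and C6: C6 now bears two hydrogens and two single bonds within the ring, C3 bears its hydrogen and amino group, and C7 bears its methyl group and the double bond to N4. Counted from the minimum at the reactant end of the path: electronic energies, gas phase, geometries from B3LYP-D3(BJ)/def2-SVP throughout. This step's barrier is 31.1 kcal/mol at B3LYP/def2-SVP and 31.3 kcal/mol at B3LYP-D3(BJ)/def2-SVP: it moves by +0.2 kcal/mol. For that change the class's median is -0.3 kcal/mol over 289 steps computed alike; eight of ten lie between -0.8 kcal/mol and +0.1 kcal/mol; this step lies over the upper end of that span. A small median move, -0.3 kcal/mol: the allowance is what to mind; the barrier at B3LYP-D3(BJ)/def2-SVP of a next step computed alike is estimated by its barrier at B3LYP/def2-SVP with the class's median added, give or take 0.5 kcal/mol: the sum lay that near in eight of ten or more of the steps counted. Two distances for this step: 0.2 kcal/mol between its barriers at B3LYP/def2-SVP and at B3LYP-D3(BJ)/def2-SVP as they stand, 0.5 kcal/mol once the median is added (30.8 kcal/mol): the latter is within the allowance; on this step the median added makes the miss larger, not smaller; the allowance is the longer of the span's two sides from the median, so a step beyond the end nearer the median can still lie within the allowance. This step is itself among the 289 steps counted.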